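`C/[N+:4]([CH2-:6])=[CH:3]/[C:8](C)=O.FC(F)(F)C[C:5]#[CH:9]`

Start with the ylide. N4 carries a formal positive charge and three carbons: a methyl group, C6 and C3. C6 is a methylene end with a formal negative charge, and it bears only its two hydrogens. C3 is joined to N4 by a double bond, holds one hydrogen, and bears the acetyl group through C8, the carbonyl carbon, which also carries a methyl group. The alkyne is terminal: C9 bears a hydrogen, and C5 bears a trifluoroethyl group, whose methylene stands between C5 and the trifluoromethyl group. The reaction as drawn is `C/[N+:4]([CH2-:6])=[CH:3]/[C:8](C)=O.FC(F)(F)C[C:5]#[CH:9]>>C[N:4]1[CH2:6][CH:9]=[C:5](CC(F)(F)F)[C@@H:3]1[C:8](C)=O`.

As drawn, from left to right, this step is a 1,3-dipolar cycloaddition of an azomethine ylide to an alkyne.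

Reading the two sides against each other, C3 ends up bonded to C5 and C6 to C9, so two bonds form, C3-C5 and C6-C9. C5-C9, a triple bond in the alkyne, is drawn as a double bond in the product, and C3-N4, a double bond in the ylide, as a single bond. The product as drawn holds a five-membered ring with one nitrogen in it. In that ring the acetyl group on C3 and the trifluoroethyl group on C5 sit on neighbouring atoms. The drawn structures leave open where the transition state lies and how high the barrier is.

Following these atoms along the path takes numbers, and the numbers need a setting. The setting, unless another is named: electronic energy, B3LYP-D3(BJ)/def2-SVP, the gas phase, with a barrier measured from the complex of the two partners. By bond order is meant the Wiberg bond order in the IAO basis.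

Where does the transition state lie? The transition state comes at 28% of the stretch of the path in which the bonds change. The atoms to watch there are the pairs C3, C5 and C6, C9. At 28% of the stretch of the path in which the bonds change, the electronic energy at B3LYP-D3(BJ)/def2-SVP in the gas phase is 10.4 kcal/mol above the complex of the two partners, with C3-C5 at 2.60 Å (bond order 0.17), C6-C9 at 2.29 Å (0.28).

How far have the bond changes come at that point? Judged by how far the bond changes have come at the transition state, 22% on average (under 40% early, over 60% late), the transition state is early; the per cent of the stretch says where it lies on the way, which is another measure. The path runs in one stage.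

How high is the barrier that the two partners have to cross? The calculation gives a barrier that comes to 10.4 kcal/mol above the complex of the two partners, in electronic energy at B3LYP-D3(BJ)/def2-SVP in the gas phase, and beside it stands a barrier that comes to 12.6 kcal/mol above the complex of the two partners, in electronic energy at ωB97M-V/def2-TZVP//B3LYP-D3(BJ)/def2-SVP in the gas phase.

Past the transition state the atoms to look at are the same pairs. What lengths and bond orders do C3-C5 and C6-C9 reach near the close of the stretch? At 99% of the stretch of the path in which the bonds change, the electronic energy at B3LYP-D3(BJ)/def2-SVP in the gas phase is 48.5 kcal/mol below the complex of the two partners, with C3-C5 at 1.63 Å (bond order 0.90), C6-C9 at 1.53 Å (1.00). From the point at 99% of that stretch the energy has 12.8 kcal/mol yet to fall to the minimum at the product end of the path. The step has a reaction energy of -61.3 kcal/mol between the minima at the two ends of the path, in electronic energy at B3LYP-D3(BJ)/def2-SVP in the gas phase.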